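Which bonds have to be made and broken in `[H]/N=N/[C:9](O)=[O:7].C[O:2][CH2:1]C>>[H]/N=N/[C:9](O)([O:7][CH2:1]C)[O:2]C`, and how does its barrier come out in two kinds of calculation?

The bonds that change in this step: two carbon-oxygen bonds form, a carbon-oxygen bond breaks and a carbon-oxygen double bond becomes a single bond; the members of its class, steps that start from two molecules, drawn from a public data set and recomputed here, share this pattern. In the steps of one class the same bonds change and the same ones share an atom; the members have at most 10 non-hydrogen atoms.

Let us take it slowly and start with the labels. O2-C9 and C1-O7 are the new bonds, C1-O2 is the bond that breaks, and C9-O7 drops to a single bond. Now look at the two molecules. The one on the left is a carboxylic acid: its carbon C9 carries a hydroxyl group, the doubly bonded oxygen O7 and a nitrogen, and that nitrogen is double-bonded to a second nitrogen with one hydrogen on it. The other molecule is ethyl methyl ether. Its oxygen O2 stands between a methyl group and C1, the methylene carbon of the ethyl group, and C1 carries two hydrogens and a methyl group of its own. The acid brings C9 and O7, joined by a double bond; the ether brings C1 and O2, joined by a single bond. At the saddle point these reacting atoms form a ring of four atoms. The product holds C9 with four single bonds, to the nitrogen, the hydroxyl oxygen, O2 and O7; O2 now bears the methyl group and C9, and O7 bears C9 and the ethyl group through C1.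

The geometries come from B3LYP-D3(BJ)/def2-SVP; the barriers, electronic energies in the gas phase, count from the separated molecules. This step's barrier is 69.6 kcal/mol at B3LYP/def2-SVP and 63.3 kcal/mol at B3LYP-D3(BJ)/def2-SVP: it moves by -6.3 kcal/mol. The class's own record, 102 steps computed alike: a median move of -4.5 kcal/mol, eight of ten from -6.0 kcal/mol to -3.7 kcal/mol: this step lies under the lower end of that span. Add the class's median to a barrier at B3LYP/def2-SVP: in eight of ten or more of these steps the sum lay within 1.5 kcal/mol of the barrier at B3LYP-D3(BJ)/def2-SVP; on a next step of the class allow for as much. Left as it stands, this step's 69.6 kcal/mol at B3LYP/def2-SVP lies 6.3 kcal/mol from its barrier at B3LYP-D3(BJ)/def2-SVP; adding the median gives 65.1 kcal/mol and leaves 1.8 kcal/mol: outside the allowance. This step is itself among the 102 steps counted.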